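Among the bonds to be made and broken in `C[C:6]1(C)[O:3][CH:5]=[C:9]1c1ccc(Cl)cc1>>C[C:6](C)=[C:9](c1ccc(Cl)cc1)[CH:5]=[O:3]`, O3-C6 is the one that is lost outright, and no pair of atoms unbonded in the reactant ends up joined. The reactant is a neutral four-membered ring of O3, C5, C9 and C6, with one double bond in the ring, between C5 and C9. O3 is an ether oxygen, joined to C5 on one side and to C6 on the other. C6 is a saturated ring carbon that bears two methyl groups and is joined to C9. C5 bears one hydrogen. C9 bears a phenyl ring with a chlorine atom para to C9. The two atoms of the breaking bond are neighbours in the ring, and each has one of the two atoms of the double bond next to it: C5 beside O3, C9 beside C6. The ring opens into an open-chain aldehyde. O3-C5 rises to a double bond, making C5 the carbonyl carbon, with O3 as a terminal oxygen. C9-C6 rises to a double bond, and C5-C9 drops to a single bond, with the aldehyde group now a substituent on C9.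
Of this reaction's class 58 reactions are computed by us and summarised on a card (the numbers of one class's reactions, counted together); each is, as drawn, a four-electron ring opening of a 2H-oxete; these reactions all start from 2H-oxete, 3-methyl-2H-oxete, or a 2,2-dimethyl-2H-oxete with a group at position 3. Measured from the minimum at the reactant end of the path, every barrier here is an electronic energy at ωB97M-V/def2-TZVP//B3LYP-D3(BJ)/def2-SVP in the gas phase. The card's median barrier is 27.9 kcal/mol, and eight of ten of its barriers lie between 25.6 kcal/mol and 30.1 kcal/mol. The card checks itself: one member is left out and estimated by the median of the rest, and so each in turn; the mean miss is 1.4 kcal/mol, and for 76% of the members the estimate comes within two kcal/mol. Made without this reaction, the estimate is 27.9 kcal/mol. Calculated, this reaction's barrier is 28.2 kcal/mol. The range of eight in ten of the card's barriers has this one inside it. The estimate came out 0.3 kcal/mol too low, a miss smaller than the card's mean error of 1.4 kcal/mol. At the saddle point, eight of ten of the card's reactions show O3-C6 at 2.06 Å to 2.12 Å; estimate 2.09 Å, calculation 2.09 Å.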